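How close can somebody come to the barrier and the transition state of this step from the drawn structures alone?

Good question, and the fair way to answer it is to begin with what the forecaster could see. The forecaster could see the two structures and the bonds that change. It could see no number of the calculation, neither an energy nor a distance. Here is the step as drawn: `CS(=O)(=O)[N:4]=[N+:1]=[N-:3].CCC[CH:7]=[CH2:5]>>CCC[C@H:7]1[N:4](S(C)(=O)=O)[N:1]=[N:3][CH2:5]1`. The step drawn here, read from left to right, is a 1,3-dipolar cycloaddition of an azide to an alkene. Partner A is `CS(=O)(=O)[N:4]=[N+:1]=[N-:3]`, which bears N1, N3 and N4, and partner B is `[CH2:5]=[CH:7]CCC`, which bears C5 and C7.

Read the drawing atom by atom before anything else. In the azide chain, N1 stands between N4 and N3; it carries the formal positive charge and N3 the formal negative one. N4 bears the sulfonyl group with its methyl. In the alkene, C5 is the methylene end and C7 bears the propyl chain. Two bonds form, N4-C7 and N3-C5. In the drawing N4-N1 drops to a single bond, and C7-C5 drops to a single bond as well. N1, N3, N4, C5 and C7 then make up a five-membered ring.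

Now follow the forecaster, beginning with the barrier. The forecaster reasoned that the sulfonyl group on N4 would draw electron density from the azide and lower its acceptor orbital. It expected donation from the alkene pi bond into the azide to be the main interaction. It expected the propyl group on C7 to help a little, as a weak donor. The forecaster concluded that this combination should ease the barrier for an unactivated alkene.

Next come the two forming bonds. The forecaster reasoned that N3-C5 should be the shorter one, with C5 the unsubstituted end of the alkene. It expected the alkene to polarize, with C7 carrying incipient positive character that the propyl group would stabilize. It reasoned that N4-C7 should stay longer, given the groups on C7 and N4. It expected both distances to stay well above those of finished single bonds.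

That leaves the look of the transition state. The forecaster argued that ring closure would release considerable energy, turning a pi bond and the dipole into two sigma bonds. It concluded that the transition state should be early, on the reactant side of the path.

Now to the calculation, starting with the geometry. How close have the two partners come at the top of the path? The optimised structure has N4-C7 measuring 2.24 Å at the transition state, and the forecast of 2.30 Å for N4-C7 turned out 0.06 Å too long, which counts as a hit. Across the ring stands N3-C5 measuring 2.11 Å. The forecast of 2.12 Å for N3-C5 turned out 0.01 Å too long, which counts as a hit. In the finished ring the calculation has N4-C7 measuring 1.48 Å at the product end of the path and N3-C5 measuring 1.48 Å.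

A second measure helps at the top of the path: by bond order is meant the Wiberg bond order in the IAO basis, by charge the IAO charge, at B3LYP-D3(BJ)/def2-SVP. The two forming bonds show N4-C7 with a bond order of 0.27 at the transition state and N3-C5 with a bond order of 0.38. N4-C7 has made 29% of its change in bond order, and N3-C5 has made 38% of its change in bond order. The two forming bonds have made 33% of their change in bond order on average. Inside the two partners the old bonds show N4-N1 with a bond order of 1.35, C7-C5 with a bond order of 1.55 and N1-N3 with a bond order of 2.13. The look of the transition state, then: the blind forecast that the transition state would be early holds: this is an early transition state.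

Now the energies. Unless the sentence names something else, read every energy as enthalpy at PBE0-D3(BJ)/def2-TZVP on geometries from B3LYP-D3(BJ)/def2-SVP in the gas phase and every barrier as measured from the separated molecules. First, the frontier orbitals of the two partners. The gap from the HOMO of partner A to the LUMO of partner B at B3LYP-D3(BJ)/def2-SVP, 8.6 eV, is larger than the gap from the HOMO of partner B to the LUMO of partner A at B3LYP-D3(BJ)/def2-SVP, 4.9 eV. How many stages does the path have? The path has a single stage. How far apart in energy are the two ends? The overall balance comes to a -28.5 kcal/mol reaction energy at PBE0-D3(BJ)/def2-TZVP//B3LYP-D3(BJ)/def2-SVP in the gas phase, in enthalpy, between the separate, relaxed molecules of the two sides. The climb itself comes out as a barrier of 15.2 kcal/mol at PBE0-D3(BJ)/def2-TZVP//B3LYP-D3(BJ)/def2-SVP in the gas phase, in enthalpy, above the separated molecules. The blind forecast of 19.5 kcal/mol for the barrier in enthalpy above the separated molecules at PBE0-D3(BJ)/def2-TZVP//B3LYP-D3(BJ)/def2-SVP in the gas phase turned out 4.3 kcal/mol too high.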